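In `C[Si](C)(C)C[C:7]#[N+:3][CH-:1][C:5](C(F)(F)F)=[O:8]>>C[Si](C)(C)C[c:7]1[n:3][cH:1][c:5](C(F)(F)F)[o:8]1` the bond to make is C7-O8, and no bond has to break outright. As drawn, from left to right, this step is a ring closure of a C-acyl nitrile ylide to an oxazole. Reading the left side as a chemist at the hood does, the open chain runs C7, N3, C1, C5, O8. C7 carries the trimethylsilylmethyl group and is drawn triple to N3, which bears a formal positive charge. C1 bears a formal negative charge, and C5 carries the trifluoromethyl group and the carbonyl oxygen O8. C7 and O8 are the two ends of that chain, so joining them closes a ring. Count round the product and you get five ring atoms: O8, C7, N3, C1 and C5. On the way, C7-N3 drops to a double bond, C1-C5 rises to a double bond and C5-O8 drops to a single bond.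

The saddle point and the minima on both sides were optimised at B3LYP-D3(BJ)/def2-SVP, and the other two levels are single points on those geometries. A barrier is always a barrier at some level, so I want to see this one at each. How high is it at the level that found the structures? What do the two other levels give for this saddle point? How far does each stand from the first?

Energies are given in electronic energy at B3LYP-D3(BJ)/def2-SVP in the gas phase and a barrier is counted from the reactant at its lowest located minimum, unless something else is named. For this step the calculation finds a 2.5 kcal/mol barrier above the reactant at its lowest located minimum, in electronic energy at B3LYP-D3(BJ)/def2-SVP in the gas phase. The first single point comes to a 2.4 kcal/mol barrier above the reactant at its lowest located minimum, in electronic energy at PBE0-D3(BJ)/def2-SVP//B3LYP-D3(BJ)/def2-SVP in the gas phase. The second single point, on those structures again, shows a 1.3 kcal/mol barrier above the reactant at its lowest located minimum, in electronic energy at ωB97M-V/def2-TZVP//B3LYP-D3(BJ)/def2-SVP in the gas phase.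

Where does the product lie relative to the reactant? The level of the geometry puts the step at a -31.5 kcal/mol reaction energy between the reactant and the product, each at its lowest located minimum, in electronic energy at B3LYP-D3(BJ)/def2-SVP in the gas phase. The first single point gives a -37.2 kcal/mol reaction energy between the reactant and the product, each at its lowest located minimum, in electronic energy at PBE0-D3(BJ)/def2-SVP//B3LYP-D3(BJ)/def2-SVP in the gas phase. The second single point comes out at a -39.4 kcal/mol reaction energy between the reactant and the product, each at its lowest located minimum, in electronic energy at ωB97M-V/def2-TZVP//B3LYP-D3(BJ)/def2-SVP in the gas phase.

Now back to the barrier, with each single point set against the level that found the structures. The first single point keeps the basis set of that level and takes another functional. With B3LYP-D3(BJ)/def2-SVP as the reference, PBE0-D3(BJ)/def2-SVP//B3LYP-D3(BJ)/def2-SVP moves the barrier, counted from the reactant at its lowest located minimum, by no more than 0.1 kcal/mol, in electronic energy in the gas phase: the two values count as about the same. The second single point differs from that level in functional and in basis set alike. With B3LYP-D3(BJ)/def2-SVP as the reference, ωB97M-V/def2-TZVP//B3LYP-D3(BJ)/def2-SVP gives a barrier, counted from the reactant at its lowest located minimum, that is 1.2 kcal/mol lower, in electronic energy in the gas phase.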